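`[CH2:1]=[CH:8][CH:6]=[O:9].CO[CH:7]=[CH2:3]`

The ring in which the bonds change has six atoms at the saddle point: C1, C8, C6, O9, C7 and C3. I write the step down before anything else: `[CH2:1]=[CH:8][CH:6]=[O:9].CO[CH:7]=[CH2:3]>>CO[C@H:7]1[O:9][CH:6]=[CH:8][CH2:1][CH2:3]1`. As drawn, from left to right, this step is a hetero-Diels-Alder reaction of a heterodiene with an alkene.

I read the structures. The left partner is a four-atom chain, C1, C8, C6, O9, with a methylene end at C1 and the carbonyl oxygen O9 at the other end. The right partner has two alkene carbons, C7 and C3. The methoxy group stands on C7, and C3 is its methylene end. I join the ends. C1-C3 forms. O9-C7 forms. C1-C8 drops to a single bond. C6-O9 drops to a single bond. C3-C7 drops to a single bond. C8-C6 rises to a double bond. The product is a six-membered ring holding O9, with C7 carrying the methoxy group beside O9.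

The saddle point is exo, with methoxy as the reference group. It and the minima on both sides were optimised at B3LYP-D3(BJ)/def2-SVP. Every other level is a single point on those geometries.

I have three questions. How high is the barrier? How far does it shift from level to level? What is the reaction energy at each level?

I fix the convention now: what follows is electronic energy at B3LYP-D3(BJ)/def2-SVP in the gas phase, with each barrier counted from the separated molecules, wherever nothing else is named.

Shifts come before barriers. I begin with the two levels that share one basis set. From B3LYP-D3(BJ)/def2-SVP to B3LYP/6-31G(d)//B3LYP-D3(BJ)/def2-SVP the barrier, counted from the separated molecules, rises by 5.8 kcal/mol; both barriers are in electronic energy in the gas phase. I stay on that basis set for the second of the pair. From B3LYP-D3(BJ)/def2-SVP to M06-2X/6-31G(d)//B3LYP-D3(BJ)/def2-SVP the barrier, counted from the separated molecules, rises by 3.9 kcal/mol; both barriers are in electronic energy in the gas phase. Now I take the level that keeps the basis set of the geometry. From B3LYP-D3(BJ)/def2-SVP to PBE0-D3(BJ)/def2-SVP//B3LYP-D3(BJ)/def2-SVP the barrier, counted from the separated molecules, falls by 1.7 kcal/mol; both barriers are in electronic energy in the gas phase. Two levels remain, and I take them in turn. From B3LYP-D3(BJ)/def2-SVP to ωB97M-V/def2-TZVP//B3LYP-D3(BJ)/def2-SVP the barrier, counted from the separated molecules, rises by 7.5 kcal/mol; both barriers are in electronic energy in the gas phase. The last one is next. From B3LYP-D3(BJ)/def2-SVP to ωB97X-D/6-311+G(d,p)//B3LYP-D3(BJ)/def2-SVP the barrier, counted from the separated molecules, rises by 6.3 kcal/mol; both barriers are in electronic energy in the gas phase.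

Now I want the barriers themselves, in the same order. Level after level on the same structures (the saddle point and the minima on both sides, from B3LYP-D3(BJ)/def2-SVP), the barrier in electronic energy above the separated molecules in the gas phase reads 11.1 kcal/mol at B3LYP-D3(BJ)/def2-SVP, 16.9 kcal/mol at B3LYP/6-31G(d), 15.0 kcal/mol at M06-2X/6-31G(d), 9.4 kcal/mol at PBE0-D3(BJ)/def2-SVP, 18.6 kcal/mol at ωB97M-V/def2-TZVP and 17.4 kcal/mol at ωB97X-D/6-311+G(d,p).

The product side is still open, and I keep the same order of levels. My list opens with a reaction energy of -35.1 kcal/mol at B3LYP-D3(BJ)/def2-SVP in the gas phase, in electronic energy, between the separate, relaxed molecules of the two sides. Next comes a reaction energy of -29.2 kcal/mol at B3LYP/6-31G(d)//B3LYP-D3(BJ)/def2-SVP in the gas phase, in electronic energy, between the separate, relaxed molecules of the two sides. Beside it I write a reaction energy of -41.7 kcal/mol at M06-2X/6-31G(d)//B3LYP-D3(BJ)/def2-SVP in the gas phase, in electronic energy, between the separate, relaxed molecules of the two sides. The list goes on with a reaction energy of -44.1 kcal/mol at PBE0-D3(BJ)/def2-SVP//B3LYP-D3(BJ)/def2-SVP in the gas phase, in electronic energy, between the separate, relaxed molecules of the two sides. I add a reaction energy of -34.8 kcal/mol at ωB97M-V/def2-TZVP//B3LYP-D3(BJ)/def2-SVP in the gas phase, in electronic energy, between the separate, relaxed molecules of the two sides. The list closes with a reaction energy of -33.6 kcal/mol at ωB97X-D/6-311+G(d,p)//B3LYP-D3(BJ)/def2-SVP in the gas phase, in electronic energy, between the separate, relaxed molecules of the two sides.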